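What has to be known before anyone names a barrier? To the forecaster the drawn structures showed a hydrogen that would hop between two ring neighbours. The reaction is `C[N:2]1[C@H](C=O)[CH2:6]1>>C[NH+:2]1[C@H](C=O)[CH-:6]1`. In the reactant `C[N:2]1[CH2:6][C@H]1C=O` a three-membered ring holds the nitrogen N2, which bears a methyl group, the methylene carbon C6, and a further carbon that bears the aldehyde group. C6-H6 breaks and N2-H6 forms. The ring stays closed, and the product `C[NH+:2]1[CH-:6][C@H]1C=O` is drawn with a positive formal charge on N2 and a negative one on C6. C6, N2 and H6 make up a triangle of three reacting atoms.

How costly should that be? The forecaster reasoned that the product would carry a lone pair on a carbon with nothing to spread it over. It reasoned that the aldehyde group stands on the other ring carbon and so could not take up that charge by conjugation. The forecaster thought the methyl group on N2 would help the nitrogen accept the hydrogen, but it thought that this help would not offset the cost of the carbanion. The forecaster argued further that the hydrogen would have to bridge two atoms already joined to each other, with poor overlap in the bridging arrangement. On both counts it expected a very high barrier.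

Where should the saddle point stand? The forecaster assumed a product of high energy and inferred that the transition state would look like the product. It pictured the old bond to carbon as stretched, and it pictured the new bond to nitrogen as already short.

Which lengths serve as reference? The calculation gives a C6-H6 distance of 1.10 Å at the reactant end of the path, and for the new bond it gives an N2-H6 distance of 1.02 Å at the product end of the path. Between these ends, the path has a single stage. At the saddle point the calculation finds 1.15 Å for N2-H6 and 1.41 Å for C6-H6 at the transition state, with a single imaginary frequency of 1071i cm-1. What moves in that mode? By the calculation, of the stretching of the two forming and breaking bonds in the imaginary mode, C6-H6 makes up 66%.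

Lengths alone do not say how much bonding remains, and a measure has to be fixed: bond orders are Wiberg bond orders in the IAO basis and charges are IAO charges, at B3LYP-D3(BJ)/def2-SVP. The calculation gives a bond order of 0.54 for N2-H6 at the transition state and a bond order of 0.34 for C6-H6. Set against the two ends of the path, on average the two forming and breaking bonds stand at 63% of their change in bond order.

Does charge build up on the way, as the drawn product suggests? The carbon starts as C6 with a charge of -0.15 e at the reactant end of the path and the calculation then has C6 with a charge of -0.37 e at the transition state. The migrating atom starts as H6 with a charge of 0.14 e at the reactant end of the path, and the saddle point has H6 with a charge of 0.28 e at the transition state. The nitrogen is N2 with a charge of -0.25 e at the reactant end of the path, and the calculation then gives N2 with a charge of -0.25 e at the transition state.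

Now the energies, and with them a convention: what follows is electronic energy at ωB97M-V/def2-TZVP on geometries from B3LYP-D3(BJ)/def2-SVP in the gas phase wherever nothing else is named, with each barrier counted from the minimum at the reactant end of the path. For the height of the saddle point the calculation gives a barrier of 68.7 kcal/mol in electronic energy above the minimum at the reactant end of the path at ωB97M-V/def2-TZVP//B3LYP-D3(BJ)/def2-SVP in the gas phase. How much does that figure depend on the functional? As the calculation has it, on this one geometry the barrier in electronic energy above the minimum at the reactant end of the path in the gas phase comes to 70.2 kcal/mol at B3LYP-D3(BJ)/def2-SVP, 70.7 kcal/mol at M06-2X/def2-TZVP and 68.7 kcal/mol at ωB97M-V/def2-TZVP. For the other end of the path the calculation gives a reaction energy of 50.6 kcal/mol in electronic energy between the minima at the two ends of the path at ωB97M-V/def2-TZVP//B3LYP-D3(BJ)/def2-SVP in the gas phase.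

That leaves the guesses, one at a time. On the height: the blind forecast of 68.0 kcal/mol for the barrier in electronic energy above the minimum at the reactant end of the path at ωB97M-V/def2-TZVP//B3LYP-D3(BJ)/def2-SVP in the gas phase came out 0.7 kcal/mol too low, which counts as a hit. On the place of the saddle point along the path: the blind forecast that the transition state would be late holds: the saddle point is late. On the new bond: the blind forecast of 1.28 Å for N2-H6 at the transition state came out 0.13 Å too long, which counts as a hit. On the old bond: the forecast of 1.38 Å for C6-H6 came out 0.03 Å too short, which counts as a hit.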